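`C[C@H]1[C@H]([N+](=O)[O-])[C@@H:3]2[C:4](=O)[O:2][C@H:6]1[CH:1]=[CH:7]2>>O=[C:4]=[O:2].C[C@H]1[C@H]([N+](=O)[O-])[CH:3]=[CH:7][CH:1]=[CH:6]1`

`C[C@@H]1[C@@H](C)[C@H:6]2[CH:1]=[CH:7][C@@H:3]1[C:4](=O)[O:2]2>>O=[C:4]=[O:2].C[C@@H]1[C@@H](C)[CH:6]=[CH:1][CH:7]=[CH:3]1`

The two reactions shown share their class: either one, taken from left to right as drawn, is a retro-Diels-Alder loss of carbon dioxide from the bicyclic adduct of a 2-pyrone and an alkene.

The single change between the two structures is one group: a nitro group in the nitro member, a methyl group in the methyl member. The left-hand side of each reaction is one bicyclic molecule, a six-membered carbocycle spanned by a two-atom bridge of a carbonyl carbon and a ring oxygen. C4 is that carbonyl carbon and O2 that oxygen; C4 is bonded to C3, O2 is bonded to C6, and C1 and C7 share the ring double bond. The right-hand side is two molecules: carbon dioxide, which contains C4 and O2, and a substituted cyclohexadiene. Two bonds of the left-hand side are gone: C3-C4 breaks and C6-O2 breaks. C3-C7 rises to a double bond, C1-C6 rises to a double bond, C7-C1 drops to a single bond, and O2-C4 rises to a double bond. On the left-hand side, the changed group stands on a ring carbon bonded to C3, next to an atom whose bonds change. On the right-hand side, it stands on that carbon of the cyclohexadiene, next to C3, now an end of the diene.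

The reaction energies compared are electronic ones, from the single level B3LYP-D3(BJ)/def2-SVP; right-hand side less left-hand side, taken between the separate, relaxed molecules of the two sides: that is either member's reaction energy; lower means more negative or less positive, and a lower member is named only where the two differ by more than 1.0 kcal/mol; structures are not part of the comparison: reactants and products are the gas-phase ones in both media.

In the gas phase the reaction energy of the nitro member is -5.1 kcal/mol and that of the methyl member -2.0 kcal/mol; the two differ by 3.1 kcal/mol, with the nitro member the lower.

Taken in a conductor-like polarizable continuum model of toluene, the reaction energy is -2.8 kcal/mol in the nitro member's case and 0.0 kcal/mol in the methyl member's; the nitro member's reaction energy is the lower of the two, by 2.8 kcal/mol.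

The difference, the methyl member's reaction energy less the nitro member's, is itself a reaction energy: that of a formal exchange, the methyl member's reaction run forwards and the nitro member's run backwards.

The shifts from the gas phase to the conductor-like model of toluene are +2.3 kcal/mol (the nitro member) and +2.0 kcal/mol (the methyl member); with its sign, the difference is +3.1 kcal/mol before and +2.8 kcal/mol after the change, 0.3 kcal/mol apart.

The count for this class covers 107 pairs built from 109 reactions: one reaction energy shifts by 1.9 kcal/mol and a pair's difference by 0.3 kcal/mol (median sizes); in eight pairs out of ten the difference changes by 0.5 kcal/mol at most; of 50 pairs with a lower member in the gas phase, that member is still the lower in the conductor-like model of toluene in 45, the other one in none, and the call is too close in 5; the pairs counted for the class include this pair.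

On a further pair from this class, carry the difference in the gas phase over unchanged; eight times out of ten the difference in the conductor-like model of toluene lies within 0.5 kcal/mol of that; the lower member stays the lower in 45 of 50 pairs that can be ranked; for a single reaction energy the median shift is 1.9 kcal/mol: at least twice a difference's 0.3 kcal/mol; the accuracy of the continuum model is not what these counts test.

Held against that rule, this pair's difference changes by 0.3 kcal/mol, within the rule's 0.5 kcal/mol; and the nitro member keeps the lower reaction energy from the gas phase to the conductor-like model of toluene.

How often such an estimate holds was counted on some computed cases of the class; for further cases it may hold less often.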